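`CC(C)(C)[N:4]=[N+:1]=[N-:2].C[C:3]#[C:6]Br>>CC(C)(C)[n:4]1[n:1][n:2][c:6](Br)[c:3]1C`

`Clc1cccc([N:4]=[N+:1]=[N-:2])c1.C[C:3]#[C:6]Br>>C[c:3]1[n:4](-c2cccc(Cl)c2)[n:1][n:2][c:6]1Br`

Read from left to right, both reactions drawn here are of one class: each is a 1,3-dipolar cycloaddition of an azide to an alkyne.

Same in both: the alkyne partner, bromopropyne, with a methyl group on C3 and a bromine on C6, and the azide chain of three nitrogens, N4, N1 and N2, with N1 in the middle carrying the formal plus and N2 at the free end carrying the formal minus. The bond work is shared too. Two bonds form, N4-C3 and N2-C6, and the drawing has no bond that breaks. C3-C6 starts as the triple bond of the alkyne and ends inside the ring; N1-N2 starts in the azide chain and ends inside the ring as well. What changes is the one group on N4. In the tert-butyl member N4 carries a carbon bearing three methyl groups; in the 3-chlorophenyl member it carries a benzene ring with a chlorine meta to N4. In both members the group sits directly on an atom that gains a bond. Products: a five-membered triazole ring in each, running N4, N1, N2, C6, C3, with the varied group on N4, the methyl group on C3 and the bromine on C6.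

Both media are asked on one set of geometries, optimised in the gas phase; two barriers that lie 1.0 kcal/mol or less apart count as too close to call; the two barriers have one kind of zero: the separated molecules; every barrier below is an electronic energy at B3LYP-D3(BJ)/def2-SVP.

In the gas phase one finds a barrier of 17.6 kcal/mol for the tert-butyl member and of 16.2 kcal/mol for the 3-chlorophenyl member; between the two lies a gap of 1.4 kcal/mol, the 3-chlorophenyl member being the lower.

The tert-butyl member comes to a barrier of 18.2 kcal/mol in a conductor-like polarizable continuum model of toluene, the 3-chlorophenyl member to one of 16.8 kcal/mol; the gap is 1.4 kcal/mol, and the lower barrier is the 3-chlorophenyl member's.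

The tert-butyl member's barrier moves by +0.6 kcal/mol from the gas phase to the conductor-like model of toluene, the 3-chlorophenyl member's by +0.6 kcal/mol: taken as the 3-chlorophenyl member's barrier less the tert-butyl member's, the gap is -1.4 kcal/mol before the change and after, no move to the tenth.

For the 420 pairs counted in this class, which 327 reactions make up, a single barrier moves by a median of 1.2 kcal/mol, the gap of a pair by a median of 0.2 kcal/mol, signs left aside; eight of ten gaps keep within 0.5 kcal/mol; among the 226 pairs with a called gap in the gas phase the order is the same in the conductor-like model of toluene for 201, the other way round for none and too close to call for 25; this pair is among those counted.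

When a further pair of the class is taken up, the gap in the conductor-like model of toluene is usually found within 0.5 kcal/mol of the gap in the gas phase; the barriers themselves move at least twice as far: 1.2 kcal/mol in the median against 0.2 kcal/mol; how true the continuum model is lies outside these numbers.

The gap of this pair moves by 0.0 kcal/mol, which lies within the 0.5 kcal/mol of eight in ten; the order of the two holds, with the 3-chlorophenyl member the lower in the gas phase as in the conductor-like model of toluene.

How often such an estimate holds was counted on some computed cases of the class; for further cases it may hold less often.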